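`C/[CH:5]=[CH:9]/[CH:4]=[CH2:7].C1COC(C[CH:2]=[O:1])O1`

I start with what is drawn. The diene part runs over four carbons: C5, C9, C4 and C7. C5 bears a methyl group and one hydrogen, and C7 is a bare methylene end. The aldehyde carbon C2 carries one hydrogen. Its other neighbour is a methylene group that leads to a five-membered ring with two oxygens. O1 is the carbonyl oxygen and carries nothing else.

I write the step down: `C/[CH:5]=[CH:9]/[CH:4]=[CH2:7].C1COC(C[CH:2]=[O:1])O1>>C[C@@H:5]1[CH:9]=[CH:4][CH2:7][C@@H:2](CC2OCCO2)[O:1]1`.

The step drawn here, read from left to right, is a hetero-Diels-Alder reaction of a diene with a heterodienophile.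

Now I commit to the bonds. C7-C2 forms and C5-O1 forms. That closes a six-membered ring of O1, C2, C7, C4, C9 and C5. C2-O1 drops to a single bond. C7-C4 drops to a single bond, and so does C9-C5. C4-C9 rises to a double bond.

How high should the climb be? The forecaster reasoned that the aldehyde would be only weakly activated with just an alkyl substituent. It reasoned that the diene would be only mildly electron-rich. The forecaster pictured a strongly asynchronous and polar transition state with no solvent to support it. The forecaster expected a barrier above that of an all-carbon analogue with an activated partner.

And the energy released? The forecaster reasoned that two pi bonds would be traded for two sigma bonds, one of them a strong carbon-oxygen single bond. It reasoned that the carbonyl pi bond given up would be strong too, so the release should stay limited.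

Time for numbers, and I fix the setting. The setting, unless another is named: electronic energy, ωB97M-V/def2-TZVP//B3LYP-D3(BJ)/def2-SVP, the gas phase, with a barrier measured from the separated molecules. The transition state computed for this step is the exo one; the endo one lies lower in energy.

The calculation gives a barrier that comes to 24.0 kcal/mol in electronic energy above the separated molecules at ωB97M-V/def2-TZVP//B3LYP-D3(BJ)/def2-SVP in the gas phase.

The blind forecast of 27.0 kcal/mol for the barrier in electronic energy above the separated molecules at ωB97M-V/def2-TZVP//B3LYP-D3(BJ)/def2-SVP in the gas phase turned out 3.0 kcal/mol too high.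

Next I change the level. Level after level on the same structures (the saddle point and the minima on both sides, from B3LYP-D3(BJ)/def2-SVP), the barrier in electronic energy above the separated molecules in the gas phase reads 19.3 kcal/mol at B3LYP-D3(BJ)/def2-SVP, 22.5 kcal/mol at B3LYP-D3(BJ)/def2-TZVP, 23.3 kcal/mol at M06-2X/6-311+G(d,p), 21.3 kcal/mol at M06-2X/6-31G(d) and 24.0 kcal/mol at ωB97M-V/def2-TZVP.

I take each shift on its own, starting with the same functional. Going from B3LYP-D3(BJ)/def2-SVP to B3LYP-D3(BJ)/def2-TZVP//B3LYP-D3(BJ)/def2-SVP, in electronic energy in the gas phase, raises the barrier, counted from the separated molecules, by 3.2 kcal/mol.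

Then I switch functional. Going from B3LYP-D3(BJ)/def2-SVP to M06-2X/6-31G(d)//B3LYP-D3(BJ)/def2-SVP, in electronic energy in the gas phase, raises the barrier, counted from the separated molecules, by 2.0 kcal/mol.

I keep that functional for one more pair of numbers. Going from B3LYP-D3(BJ)/def2-SVP to M06-2X/6-311+G(d,p)//B3LYP-D3(BJ)/def2-SVP, in electronic energy in the gas phase, raises the barrier, counted from the separated molecules, by 4.0 kcal/mol.

Now I go to where the step leads.

The path ends with a reaction energy that comes to -25.5 kcal/mol in electronic energy between the minima at the two ends of the path at ωB97M-V/def2-TZVP//B3LYP-D3(BJ)/def2-SVP in the gas phase.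

The starting level shows a reaction energy that comes to -22.2 kcal/mol in electronic energy between the minima at the two ends of the path at B3LYP-D3(BJ)/def2-SVP in the gas phase.

The separated molecules give a reaction energy that comes to -28.8 kcal/mol in electronic energy between the separate, relaxed molecules of the two sides at ωB97M-V/def2-TZVP//B3LYP-D3(BJ)/def2-SVP in the gas phase.

The blind forecast of -20.0 kcal/mol for the reaction energy in electronic energy between the separate, relaxed molecules of the two sides at ωB97M-V/def2-TZVP//B3LYP-D3(BJ)/def2-SVP in the gas phase turned out 8.8 kcal/mol too high.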